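Start with the drawing, `O=[S@:8]1[CH2:6][CH:3]=[CH:9][C@H:4](c2ccc(Br)cc2)[O:5]1>>O=[S:8]=[O:5].Brc1ccc(/[CH:4]=[CH:9]/[CH:3]=[CH2:6])cc1`: on the left, C4 carries a para-bromophenyl group and one hydrogen, and it is bonded to the ring oxygen O5. The sulfur S8 carries a doubly bonded oxygen outside the ring and is joined to both O5 and the methylene carbon C6.

As drawn, from left to right, this step is a retro-hetero-Diels-Alder loss of sulfur dioxide from a sultine to a diene.

The reactant is a six-membered ring of S8, O5, C4, C9, C3 and C6, with one carbon-carbon double bond, C3-C9, between the methylene carbon and the aryl-bearing carbon. Two ring bonds break in this step: C6-S8 and C4-O5. The sulfur leaves with both its oxygens as sulfur dioxide, where O5-S8 rises to a double bond. The four carbons come away as an open chain: C6-C3 rises to a double bond, C9-C4 rises to a double bond, and C3-C9 drops to a single bond. C6 is now a terminal methylene group, and C4 is an alkene carbon bearing the aryl group and one hydrogen, with the new C9-C4 double bond drawn trans.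

One level throughout, B3LYP-D3(BJ)/def2-SVP, geometries and harmonic frequencies included; 298.15 K, an ideal gas at 1 atm; in this class one molecule passes through the saddle point; each barrier is taken from the reactant at its lowest located minimum. Zero-point energy, thermal enthalpy and entropy all change on the way up; the first two changes, and minus the temperature times the third, make the electronic barrier a free energy of activation. The electronic barrier of this step, 15.5 kcal/mol, becomes 14.2 kcal/mol in free energy: the correction amounts to -1.3 kcal/mol. Over 324 counted steps of the class: a median correction of -1.9 kcal/mol, -2.3 kcal/mol to -1.2 kcal/mol for four in five; this step's correction lies inside that range. The rule to carry over: electronic barrier less 1.9 kcal/mol gives the barrier in free energy, within 0.7 kcal/mol for at least four in five counted steps. On this step the rule predicts 13.6 kcal/mol, the calculation finds 14.2 kcal/mol, 0.6 kcal/mol away, inside the margin.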